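Start with the groups. In the ketene `CO[C:4](C)=[C:3]=O` you see two cumulated double bonds running from C4 through C3 to an oxygen. C4 carries a methoxy group and a methyl group, and C3 carries nothing beyond that oxygen. In the aldehyde `CC(C)(C)[CH:6]=[O:7]` the carbon C6 carries one hydrogen and a tert-butyl group, and it is double-bonded to O7. The product `CO[C@]1(C)C(=O)O[C@H]1C(C)(C)C` holds a four-membered ring.

What must happen to get there? C4-C6 forms and C3-O7 forms, so two new bonds join the partners. C4-C3 drops to a single bond, and C6-O7 drops to a single bond. The methoxy and methyl groups stay on C4, the tert-butyl group stays on C6, and C3 keeps its own oxygen as a carbonyl group.

What would you expect from these structures alone, with no calculation at hand? The forecaster reasoned that O7 would attack C3. It expected a charge to build up on C4, and it mistakenly thought that the methoxy and methyl groups would both stabilise that charge, which would be negative and so gain nothing from their electron donation. Only after that should C4-C6 close the ring and pull the aldehyde carbon into place. The forecaster pictured one saddle point on a path in two stages and expected C3-O7 to change before C4-C6. The forecaster reasoned that the groups on C4 would make C3 a weaker target for O7. It thought that the tert-butyl group would add to the cost of closing the ring at C6. The forecaster judged that the transition state would lie midway between the complex of the partners and the four-membered ring.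

Now walk the path from the reactant end to the product end. You need two conventions for that. Energies are given in electronic energy at B3LYP-D3(BJ)/def2-SVP in the gas phase, unless something else is named, and a barrier is counted from the complex of the two partners. The bond orders are of Wiberg's kind, in the IAO basis and the charges are IAO charges.

Take a point of the path and look at the two atom pairs that have to join, C4 with C6 and C3 with O7. 25% into the stretch of the path in which the bonds change, the electronic energy at B3LYP-D3(BJ)/def2-SVP in the gas phase stands at 25.5 kcal/mol above the complex of the two partners; C4-C6 is 2.45 Å long (bond order 0.21), C3-O7 is 1.76 Å long (0.41).

Where is the top of the path? The transition state comes at 28% of the stretch of the path in which the bonds change. The blind forecast that the transition state would be central does not hold: judged by how far the bond changes have come, the transition state is early.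

How high is that top? The calculation finds a barrier in electronic energy above the complex of the two partners at B3LYP-D3(BJ)/def2-SVP in the gas phase that comes to 25.9 kcal/mol. Beside it stands a barrier in electronic energy above the complex of the two partners at ωB97M-V/def2-TZVP//B3LYP-D3(BJ)/def2-SVP in the gas phase that comes to 27.9 kcal/mol. For the height, the blind forecast of 28.0 kcal/mol for the barrier in electronic energy above the complex of the two partners at B3LYP-D3(BJ)/def2-SVP in the gas phase came out 2.1 kcal/mol too high.

Now set the two new bonds side by side. Do they change together, or one after the other? Ask where each of them reaches the midpoint of its change. C3-O7 reaches half of its change at 29% of the stretch of the path in which the bonds change. C4-C6 reaches half of its change at 42% of that stretch. On the sequence of the two, the blind forecast that C3-O7 would change before C4-C6 along the path has the numbers leaning in its favour: they put C3-O7 ahead, though not by enough on every measure for a firm call. The forecast that the path would run in two stages does not hold: along the path the bonds change in one stage.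

What do you find at the product end? Look once more at the energy and at the same two bonds. 98% into the stretch of the path in which the bonds change, the electronic energy at B3LYP-D3(BJ)/def2-SVP in the gas phase stands at 3.1 kcal/mol below the complex of the two partners; C4-C6 is 1.66 Å long (bond order 0.89), C3-O7 is 1.37 Å long (1.00).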